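Which bonds change when this azimine meets this alkyne, and which groups sit at the atoms that react?

Start with the groups on the reacting atoms, as drawn in the step: `C/[N:3]=[N+:4](\C)[N-:7]C(=O)C(F)(F)F.FC[C:9]#[CH:5]>>C[N:3]1[N:4](C)[N:7](C(=O)C(F)(F)F)[CH:5]=[C:9]1CF`. The step drawn here, read from left to right, is a 1,3-dipolar cycloaddition of an azimine to an alkyne.

In the azimine, the three nitrogens make a chain with N3 and N7 at its ends and N4 in the middle. N3 carries a methyl group and is joined by a double bond to N4, which carries the second methyl group and the formal positive charge. N7 carries the formal negative charge, and its substituent is a trifluoroacetyl group, bound through the carbonyl carbon. The alkyne has three carbons: C5 is the end carbon, with one hydrogen on it, and C9 carries a fluoromethyl group. Two bonds form: N3-C9, to the carbon with the fluoromethyl group, and N7-C5, to the carbon with the hydrogen. N3-N4 drops to a single bond. C9-C5, drawn triple in the alkyne, is drawn double in the product. In the product, N3, N4, N7, C5 and C9 make a ring of five atoms, and the drawing shows no formal charge on N4 or N7.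

The barriers told here are electronic energies, all at B3LYP-D3(BJ)/def2-SVP; the structures are the gas-phase ones throughout, and a solvent model is laid on them in single-point calculations; the zero of every barrier is the separated molecules. For this step the calculation gives a barrier of 3.7 kcal/mol in the gas phase and of 7.6 kcal/mol in a conductor-like polarizable continuum model of toluene, a shift of +3.9 kcal/mol with the change of medium. With 406 steps of this class counted, the median of the shifts is +2.0 kcal/mol, and +0.8 kcal/mol to +3.3 kcal/mol is the span of eight in ten; this step, itself counted, lies above that span. Turning to a further step of this class, the estimate of the barrier in the conductor-like model of toluene is the value in the gas phase plus 2.0 kcal/mol, plus or minus 1.3 kcal/mol (so far does the span reach from its median); no error of a continuum model is in that margin, only the spread of the shift; the margin of this class is larger than half of its median shift (1.3 kcal/mol against 2.0 kcal/mol): in eight of ten counted steps the barrier shifts the same way, by +0.8 kcal/mol at one end and +3.3 kcal/mol at the other. Taking this step as the case, 3.7 kcal/mol plus 2.0 kcal/mol is 5.7 kcal/mol, while the conductor-like model of toluene gives 7.6 kcal/mol, and that leaves 1.9 kcal/mol, outside the margin; the barrier in the gas phase, left as it is, lies 3.9 kcal/mol from the value computed in the conductor-like model of toluene.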